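Notes to self on one step: `C=[C:6]([C:2](C)=O)/[CH:3]=[N:1]/N>>C=[C:6]=[CH:3][N:1](N)[C:2](C)=O`.

The forecaster thought of an acyl shift within one molecule. Reading the drawing: C2 carries the methyl group and the carbonyl oxygen and is bonded to C6. C6 also carries the methylene end and C3, and C3 is doubly bonded to N1, which carries the amino group. In the drawn product C2 sits on N1, and C6 stands between two double bonds as the middle of an allene. So C2-N1 forms, C2-C6 breaks, C6-C3 rises to a double bond and C3-N1 drops to a single bond.

The forecaster pictured the lone pair of N1 attacking the carbonyl carbon C2 as C2-C6 let go. It pictured a ring of C6, C3, N1 and C2 at the transition state. The forecaster reasoned that making the allene end would cost conjugation and that the amide gained in the product would largely pay for it. The forecaster concluded that the transition state should sit centrally on the path. Both partial bonds to C2 should be stretched to similar lengths, the one to nitrogen a little shorter than the one to carbon. The forecaster reasoned that the four-membered ring and the lost conjugation should fix the height of the barrier.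

Now the calculation. The path has a single stage. What happens to the old bond? The optimised structures have C2-C6 measuring 1.52 Å at the reactant end of the path and C2-C6 measuring 2.23 Å at the transition state. The forecast of 2.05 Å for C2-C6 is 0.18 Å shorter than the calculated value.

Next the new carbon-nitrogen bond, taken from the other end of the path. Here the geometries give C2-N1 measuring 1.39 Å at the product end of the path and C2-N1 measuring 1.56 Å at the transition state. For this contact, the forecast of 1.90 Å for C2-N1 is 0.34 Å longer than the calculated value.

Lengths alone leave the electrons out of it, so on to those. By bond order is meant the Wiberg bond order in the IAO basis, by charge the IAO charge, at B3LYP-D3(BJ)/def2-SVP. For the acyl carbon the calculation has 0.38 e on C2 at the reactant end of the path, then 0.41 e on C2 at the transition state. For the carbon it departs from there is -0.05 e on C6 at the reactant end of the path, then -0.28 e on C6 at the transition state. For the nitrogen there is -0.16 e on N1 at the reactant end of the path, then -0.01 e on N1 at the transition state.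

What do the four changing bonds look like at the saddle point? The two bonds to the acyl carbon show a C2-N1 bond order of 0.76 and a C2-C6 bond order of 0.32. The chain between them shows a C6-C3 bond order of 1.25 and a C3-N1 bond order of 1.55.

How far along is that? C2-N1 stands at 66% of its change in bond order, and C2-C6 stands at 69% of its change in bond order. On average the two forming and breaking bonds stand at 67% of their change in bond order. The two bonds also come with a synchronicity of 0.98 at the transition state. The blind forecast that the transition state would be central does not hold: the saddle point is late.

That leaves the energies. Barriers are counted from the minimum at the reactant end of the path; unless something else is named they are given in electronic energy, in the gas phase, at ωB97M-V/def2-TZVP//B3LYP-D3(BJ)/def2-SVP. For the whole step the calculation arrives at a reaction energy of 11.4 kcal/mol in electronic energy between the minima at the two ends of the path at ωB97M-V/def2-TZVP//B3LYP-D3(BJ)/def2-SVP in the gas phase.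

How high is the climb? On the geometries optimised at B3LYP-D3(BJ)/def2-SVP, the saddle point's and those of the minima on both sides, the barrier in electronic energy above the minimum at the reactant end of the path in the gas phase comes to 63.7 kcal/mol at B3LYP-D3(BJ)/def2-SVP, 65.0 kcal/mol at M06-2X/def2-TZVP and 63.9 kcal/mol at ωB97M-V/def2-TZVP. The blind forecast of 32.0 kcal/mol for the barrier in electronic energy above the minimum at the reactant end of the path at ωB97M-V/def2-TZVP//B3LYP-D3(BJ)/def2-SVP in the gas phase lies 31.9 kcal/mol under the calculated value.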